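The bonds to be made and broken can be read off the reaction `COc1ccccc1[C:4](=[O:6])[CH2:2][SiH:1](C)C>>COc1ccccc1[C:4]([O:6][SiH:1](C)C)=[CH2:2]`. Si1-O6 forms. Si1-C2 breaks. As drawn, from left to right, this step is a 1,3-shift of a silyl group from carbon to oxygen. The left side is an aryl ketone: C4 is the carbonyl carbon, doubly bonded to O6 and joined to a benzene ring and to C2. The ring carbon next to the one that bears C4 carries a methoxy group. C2 is a methylene carbon with two hydrogens, and it stands between C4 and Si1. Si1 carries one hydrogen and two methyl groups, a dimethylsilyl group, and in the reactant its fourth bond runs to C2. The right side is a silyl enol ether, with O6 as the bridge between C4 and Si1. There C2 is a terminal methylene end, and C4 carries O6, C2 and the ring. C2-C4 rises to a double bond, and C4-O6 drops to a single bond. Each reaction energy is taken between the reactant and the product, each at its lowest located minimum; the comparison is of electronic energies in the gas phase; both levels are run on one set of geometries, from B3LYP-D3(BJ)/def2-SVP. From B3LYP-D3(BJ)/def2-SVP to B3LYP-D3(BJ)/def2-TZVP this step's reaction energy goes from -4.1 kcal/mol to -7.7 kcal/mol: a shift of -3.6 kcal/mol. Within the class, over 203 counted steps, the median shift is -2.5 kcal/mol, with eight of ten between -3.3 kcal/mol and -1.8 kcal/mol; this step is among those counted and lies under that span. Given a further step of the class, its reaction energy at B3LYP-D3(BJ)/def2-SVP less 2.5 kcal/mol stands for the one at B3LYP-D3(BJ)/def2-TZVP; the margin is 0.8 kcal/mol, that span's farthest reach from its median; such a margin covers the move from one level to the other and says nothing of the error left at the second. Applied to this step, the rule turns -4.1 kcal/mol into -6.6 kcal/mol (less 2.5 kcal/mol), against -7.7 kcal/mol at B3LYP-D3(BJ)/def2-TZVP; 1.1 kcal/mol apart, outside the margin.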